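In `C[c:6]1[n:5][n:3][n:8](-c2cccc(-c3ccco3)c2)[n:4]1>>C[C:6]#[N+:4][N-:8]c1cccc(-c2ccco2)c1.[N:5]#[N:3]`, the bonds that have to break are C6-N5 and N8-N3. As drawn, from left to right, this step is a loss of dinitrogen from a 2,5-disubstituted tetrazole to a nitrile imine.

What is the reactant? It is `C[c:6]1[n:5][n:3][n:8](-c2cccc(-c3ccco3)c2)[n:4]1`, a five-membered ring of one carbon and four nitrogens. Going round the ring from the carbon, the atoms run C6, N5, N3, N8, N4, and N4 is bonded back to C6. The drawn reactant carries no formal charges.

What sits at the reacting atoms? C6 bears a methyl group. N8 bears an aryl group: a benzene ring joined to N8 through one ring carbon, with a furan ring at the meta position, attached through the furan carbon next to its oxygen. N5, N3 and N4 carry no substituent. The methyl group, the benzene ring and the furan ring are drawn unchanged on both sides of the arrow, and none of their bonds stands among those that change.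

Which ring bonds are cut, and what do the cuts remove? N5 and N3 are neighbours in the ring, and C6-N5 and N8-N3 are the two bonds that tie this pair to the rest. Breaking both removes exactly that pair. N4 stays bonded to both C6 and N8. No two atoms that are unbonded in the reactant are bonded in the products.

What is new in the products? The ring is gone from `C[C:6]#[N+:4][N-:8]c1cccc(-c2ccco2)c1`, an open chain in which C6 holds the methyl group and a triple bond to N4. N4 carries a positive formal charge, and N8 carries a negative formal charge beside its aryl group. N3 and N5 stand apart as `N#N`, joined by a triple bond.

Both barriers count from the minimum at the reactant end of the path, at B3LYP-D3(BJ)/def2-SVP, with geometries and harmonic frequencies of that level, as an ideal gas at 298.15 K and 1 atm; in this class one molecule passes through the saddle point. The Gibbs free energy of activation is the electronic barrier plus the changes in zero-point energy and thermal enthalpy, plus the entropy term, which is minus the temperature times the change in entropy. In electronic energy 39.4 kcal/mol, in free energy 35.8 kcal/mol: this reaction's correction comes to -3.6 kcal/mol. One molecule keeps its translation and nearly all its rotation: the entropy term alone comes to -0.6 kcal/mol. 56 reactions counted for the class: a median correction of -4.3 kcal/mol, four in five between -4.9 kcal/mol and -3.9 kcal/mol; here it lies over that range. Among these reactions a correction of -4.3 kcal/mol brought the electronic barrier to the one in free energy, within a margin of 0.6 kcal/mol, in at least four cases in five. 39.4 kcal/mol less 4.3 kcal/mol leaves 35.1 kcal/mol; computed: 35.8 kcal/mol; the gap, 0.7 kcal/mol, lies outside the margin.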